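On seeing `C/[C:1](O)=[C:7](\N)[CH:9]=O` beside `C[C@@H:1](O)[C:7](N)=[C:9]=O`, the forecaster thought of a hydrogen shift along a chain of three carbons. H9 starts on the aldehyde carbon C9 and ends on C1, the carbon that carries the hydroxyl and the methyl group. C7, the carbon with the amino group, stands between the two. The bond C9-H9 breaks and the bond C1-H9 forms.

What would the passage look like? The forecaster pictured H9 crossing over C7 inside a tight ring made of C1, C7, C9 and H9. It reasoned that a hydrogen has only one spherical orbital to offer, so that it should bridge the two end carbons poorly. Bonding at the top of the path was therefore expected to be weak.

Would the substituents help? The forecaster judged that they should soften the cost only in part. It argued that the amino, hydroxyl and methyl groups would leave C1 a poor place to receive a hydride-like hydrogen. A barrier of the kind that belongs to forbidden hydrogen shifts was what it expected.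

Where would the hydrogen stand at the top? The forecaster reasoned that two carbons separated by a single atom should force the two distances to H9 to be alike. It expected both bonds to be stretched, with the new one the longer of the two, and it guessed a central transition state.

Now the calculation, beginning with the course of the path: the path runs in one stage, and along the path C9-H9 and C1-H9 change together. The reacting atoms form a ring of four atoms at the saddle point.

How long is the new bond there? The optimised structure has C1-H9 measuring 1.60 Å at the transition state, on the way to C1-H9 measuring 1.11 Å at the product end of the path. The blind forecast of 1.48 Å for C1-H9 at the transition state is 0.12 Å shorter than the calculated value and counts as a hit.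

How long is the old bond? It starts with C9-H9 measuring 1.11 Å at the reactant end of the path, and the saddle point shows C9-H9 measuring 1.35 Å at the transition state. For this distance, the forecast of 1.38 Å for C9-H9 is 0.03 Å longer than the calculated value and counts as a hit.

How far has the bonding changed? A convention is needed here: charges are IAO charges and bond orders are Wiberg bond orders in the IAO basis, at B3LYP-D3(BJ)/def2-SVP. The hydrogen is tied to its two carbons by a C1-H9 bond order of 0.34 at the transition state and a C9-H9 bond order of 0.51. Counted as progress, C1-H9 has covered 37% of the way to its product bond order, and C9-H9 has covered 44% of the way to its product bond order. On average the two forming and breaking bonds stand at 40% of their change in bond order. The carbon chain responds too, with a C7-C9 bond order of 1.43 and a C1-C7 bond order of 1.09. On the place of the saddle point along the path, the blind forecast that the transition state would be central holds: the saddle point is central.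

What charge does the moving hydrogen carry? The analysis assigns 0.10 e on H9 at the reactant end of the path and 0.03 e on H9 at the transition state.

How high is the climb? The energies come with their own convention: barriers are counted from the minimum at the reactant end of the path; unless something else is named they are given in electronic energy, in the gas phase, at ωB97M-V/def2-TZVP//B3LYP-D3(BJ)/def2-SVP. Between the two minima the calculation finds a reaction energy in electronic energy between the minima at the two ends of the path at ωB97M-V/def2-TZVP//B3LYP-D3(BJ)/def2-SVP in the gas phase that comes to 14.8 kcal/mol. The passage of H9 through the ring of four atoms costs a 68.2 kcal/mol barrier in electronic energy above the minimum at the reactant end of the path at ωB97M-V/def2-TZVP//B3LYP-D3(BJ)/def2-SVP in the gas phase. As to that height, the blind forecast of 70.0 kcal/mol for the barrier in electronic energy above the minimum at the reactant end of the path at ωB97M-V/def2-TZVP//B3LYP-D3(BJ)/def2-SVP in the gas phase lies 1.8 kcal/mol over the calculated value and counts as a hit.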